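`COC(=O)C[C:9]#[N+:1][S-:5].c1coc([C:7]#[CH:6])n1>>COC(=O)C[c:9]1[n:1][s:5][c:7](-c2ncco2)[cH:6]1`

`Clc1ccc([C:9]#[N+:1][S-:5])cc1.c1coc([C:7]#[CH:6])n1>>Clc1ccc(-[c:9]2[n:1][s:5][c:7](-c3ncco3)[cH:6]2)cc1`

The pair shown is made of two reactions of a single class: from left to right as drawn, a 1,3-dipolar cycloaddition of a nitrile sulfide to an alkyne each time.

The (methoxycarbonyl)methyl member and the 4-chlorophenyl member start from one and the same alkyne, an oxazole ring that carries an ethynyl group: C7 is bonded to the ring carbon between the oxygen and the nitrogen of the oxazole, and C6 is the terminal carbon with its hydrogen. The second molecule on each left-hand side is a nitrile sulfide, in which C9 is triply bonded to N1 and N1 is bonded to S5, with a formal positive charge on N1 and a formal negative charge on S5. The right-hand side of each reaction is one molecule, an isothiazole, whose five-membered ring runs C9, N1, S5, C7, C6 and carries no formal charges. In both reactions the right-hand side has two bonds that the left-hand side lacks: C9-C6 forms, joining the two molecules at one end, and S5-C7 forms at the other. The carbon-nitrogen triple bond and the carbon-carbon triple bond are gone; C9 and N1, and C6 and C7, remain neighbours through ring bonds. The one group that is changed stands on C9, an atom whose bonds change, on each side: it is attached through a methylene carbon bearing the methyl ester in the (methoxycarbonyl)methyl member, and through a carbon of the benzene ring in the 4-chlorophenyl member, whose chlorine stands para to that carbon.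

The same structures, optimised at B3LYP-D3(BJ)/def2-SVP, are used for both kinds of energy, and the harmonic frequencies come from that level; the four reaction energies are computed at B3LYP-D3(BJ)/def2-SVP for the gas phase; a difference of 1.0 kcal/mol or less is too close to call; above that, the lower reaction energy is the more negative or less positive one; both reaction energies are defined alike: the difference between the separate, relaxed molecules of the two sides, with the left-hand side subtracted; the conditions behind a free energy are an ideal gas at 1 atm for each molecule, and 298.15 K; a product that is one molecule has less free motion than the two reactants had, and only the free energy counts that loss of entropy. In electronic energy, -88.2 kcal/mol is computed as the reaction energy of the (methoxycarbonyl)methyl member, -85.0 kcal/mol as that of the 4-chlorophenyl member; the difference comes to 3.2 kcal/mol, and the lower value belongs to the (methoxycarbonyl)methyl member. For the reaction energy in free energy the calculation returns -70.2 kcal/mol for the (methoxycarbonyl)methyl member and -67.7 kcal/mol for the 4-chlorophenyl member: the (methoxycarbonyl)methyl member is lower in reaction energy by 2.5 kcal/mol. The difference, the 4-chlorophenyl member's reaction energy less the (methoxycarbonyl)methyl member's, is what a formal exchange would cost or give: the 4-chlorophenyl member's reaction forwards together with the (methoxycarbonyl)methyl member's backwards. The step from electronic energy to free energy changes the reaction energy of the (methoxycarbonyl)methyl member by +18.0 kcal/mol and that of the 4-chlorophenyl member by +17.3 kcal/mol; the difference between the two changes by 0.7 kcal/mol, from +3.2 kcal/mol to +2.5 kcal/mol. Within the class (363 counted pairs from 281 reactions), 0.3 kcal/mol is the median size of a difference's change, 16.9 kcal/mol that of a reaction energy's shift; in eight pairs out of ten the change is 0.8 kcal/mol or less; for the 186 pairs that can be ranked in electronic energy, the ranking in free energy is the same in 170, reversed in none and too close to call in 16; this pair is part of that count. If the pair is a new one of this class, the difference in electronic energy is kept as the estimate in free energy, with 0.8 kcal/mol either way covering eight cases out of ten; of the 186 ranked pairs the ranking survives in 170; the 0.3 kcal/mol of a difference compares with 16.9 kcal/mol for a reaction energy on its own: at least double; the 0.8 kcal/mol reflects how the differences scatter, not how accurate the harmonic treatment is. For this pair the rule is off by 0.7 kcal/mol, a miss within the 0.8 kcal/mol that covers eight pairs in ten; in electronic energy as in free energy, the lower reaction energy belongs to the (methoxycarbonyl)methyl member.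

How often such an estimate holds was counted on some computed cases of the class; for further cases it may hold less often.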